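How high is the barrier for `COC(=O)O[C:4]1=[CH:7][CH:3]=[CH:5][CH2:2][S:1](=O)(=O)[CH2:8]1>>COC(=O)O[C:4](/[CH:7]=[CH:3]\[CH:5]=[CH2:2])=[CH2:8].O=[S:1]=O`, and what does a change in the level of theory do to that number?

C2-S1 and C8-S1 are the two bonds that have to break. Now look at what has to be made from the carbons. C2-C5, C3-C7 and C4-C8 each rise to a double bond, while C5-C3 and C7-C4 drop to a single bond. Count the ring of the reactant and you pass S1, C2, C5, C3, C7, C4 and C8, which makes seven atoms. S1 leaves with its two oxygens as `O=S=O`, and the six ring carbons remain as the open chain `[CH2:2]=[CH:5]/[CH:3]=[CH:7]\[C:4](=[CH2:8])OC(=O)OC`. The carbonate group is bonded through its oxygen to C4 on both sides of the arrow.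

The step drawn here, read from left to right, is a cheletropic loss of sulfur dioxide from a 2,7-dihydrothiepine 1,1-dioxide to a hexa-1,3,5-triene whose middle double bond is cis along the chain.

The saddle point and the minima on both sides were optimised at B3LYP-D3(BJ)/def2-SVP. Every other level here is a single point on those geometries: the structures stay as they are, and only the energy is worked out anew. That leaves two open questions. What does going to each other level do to the barrier, in which direction and by how much? And how high is the barrier at each level?

The level is B3LYP-D3(BJ)/def2-SVP in the gas phase and the energies are given in electronic energy, unless something else is named; a barrier is counted from the reactant at its lowest located minimum.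

Begin by keeping the functional and changing the basis set alone. Going from B3LYP-D3(BJ)/def2-SVP to B3LYP-D3(BJ)/6-31G(d)//B3LYP-D3(BJ)/def2-SVP, in electronic energy in the gas phase, raises the barrier, counted from the reactant at its lowest located minimum, by 2.1 kcal/mol.

The next level has another functional and another basis set. Going from B3LYP-D3(BJ)/def2-SVP to M06-2X/6-311+G(d,p)//B3LYP-D3(BJ)/def2-SVP, in electronic energy in the gas phase, raises the barrier, counted from the reactant at its lowest located minimum, by 10.0 kcal/mol.

The third level again brings a different functional and a different basis set. Going from B3LYP-D3(BJ)/def2-SVP to ωB97X-D/def2-TZVP//B3LYP-D3(BJ)/def2-SVP, in electronic energy in the gas phase, raises the barrier, counted from the reactant at its lowest located minimum, by 15.0 kcal/mol.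

Now for the heights themselves, in the same order of levels. In the calculation, keeping the structures of the saddle point and of the minima on both sides as B3LYP-D3(BJ)/def2-SVP gave them, the barrier in electronic energy above the reactant at its lowest located minimum in the gas phase is 18.6 kcal/mol at B3LYP-D3(BJ)/def2-SVP, 20.7 kcal/mol at B3LYP-D3(BJ)/6-31G(d), 28.6 kcal/mol at M06-2X/6-311+G(d,p) and 33.6 kcal/mol at ωB97X-D/def2-TZVP.

One more question remains, and it concerns the two ends of the path. What energy separates the ring on one side from the chain and `O=S=O` on the other? The calculation assigns the step a reaction energy of 13.1 kcal/mol in electronic energy between the separate, relaxed molecules of the two sides at B3LYP-D3(BJ)/def2-SVP in the gas phase. Next to it stands a reaction energy of 16.1 kcal/mol in electronic energy between the separate, relaxed molecules of the two sides at B3LYP-D3(BJ)/6-31G(d)//B3LYP-D3(BJ)/def2-SVP in the gas phase. Then comes a reaction energy of 18.0 kcal/mol in electronic energy between the separate, relaxed molecules of the two sides at M06-2X/6-311+G(d,p)//B3LYP-D3(BJ)/def2-SVP in the gas phase. The row closes with a reaction energy of 19.8 kcal/mol in electronic energy between the separate, relaxed molecules of the two sides at ωB97X-D/def2-TZVP//B3LYP-D3(BJ)/def2-SVP in the gas phase.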